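Which bonds have to be broken and made in `N#Cc1ccc([C:4]2=[CH:5][C@@H:11]3[CH:7]=[CH:3][C@H:6]2[CH2:2][CH2:9]3)cc1>>N#Cc1ccc(-[c:4]2[cH:5][cH:11][cH:7][cH:3][cH:6]2)cc1.[CH2:2]=[CH2:9]`? C11-C9 and C6-C2 break. These two single bonds tie the two-carbon unit C2 and C9 to the ring atoms C11 and C6. No bond appears between atoms that are unbonded in the reactant: every other bond that changes joins atoms already bonded there.

What does the skeleton look like around those two bonds? C6 and C11 are bridgeheads, and three bridges of two atoms each connect them. One bridge is C4 and C5, joined by a double bond. Another is C3 and C7, also joined by a double bond. The third is C2 and C9, joined by a single bond. Any two bridges close a six-membered ring with the bridgeheads. The ring that survives runs C4, C5, C11, C7, C3, C6 and carries both double bonds.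

Where do the substituent and the hydrogens stand? C4 bears a six-membered carbon ring with the cyano group in the para position, and no bond of that group is among those that change. C5, C11, C7, C3 and C6 each bear one hydrogen in the reactant and in the product ring. C2 and C9 each keep two hydrogens, and no hydrogen moves.

What becomes of the surviving ring? C11-C5, C11-C7, C4-C6 and C6-C3 start as single bonds and gain double-bond character. C5-C4 and C3-C7 start as double bonds and give up part of that character. All six bonds of the product ring are drawn alike, and that ring stays attached to the cyano-bearing one through C4.

And the departing unit? C2-C9 rises to a double bond, and C2 and C9 leave as ethene. One molecule becomes two, in a single step with one saddle point.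

Energies are electronic, at B3LYP-D3(BJ)/def2-SVP; the barrier is counted from the minimum at the reactant end of the path; each number in a solvent rests on single points at the gas-phase geometries and is set against the gas phase; 0.5 kcal/mol or less counts as about the same.

The calculation finds a barrier of 29.3 kcal/mol in the gas phase.

With the conductor-like model, acetonitrile lowers the barrier by 0.6 kcal/mol; toluene lowers it by 0.3 kcal/mol: the second counts as about the same as in the gas phase.

With SMD, acetonitrile raises the barrier by 0.1 kcal/mol; toluene raises it by 0.5 kcal/mol: both count as about the same as in the gas phase.

The two continuum models part most for toluene: SMD gives a barrier 0.8 kcal/mol higher than the conductor-like model.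

Charges are IAO charges.

The labelled atoms are the bridge carbons C2 and C9, the bridgeheads C6 and C11, and the ring carbons C3, C4, C5 and C7; at them C11-C9 and C6-C2 break, C2-C9 rises to a double bond, C11-C5, C11-C7, C4-C6 and C6-C3 gain double-bond character, and C5-C4 and C3-C7 give up part of theirs.

At the transition state the labelled atoms bear about as much charge, signs aside, as at the reactant end of the path: within 0.10 e.

Take the 8,461 steps computed alike whose labelled atoms bear about as much charge, signs aside, at the transition state, within 0.10 e: in every 100 of them acetonitrile in the conductor-like model lowers the barrier in 54, leaves it about the same in 33 and raises it in 13; this step is among the 54 with the lower barrier; in SMD acetonitrile leaves this step's barrier about the same.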